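Two new bonds in `CC(=O)/[CH:6]=[CH:2]/[CH:5]=[CH:4]/C.C[N:8]=[O:7]>>CC(=O)[C@H:6]1[CH:2]=[CH:5][C@@H:4](C)[O:7][N:8]1C`: C6-N8 forms and C4-O7 forms. Those are the bonds to make. What gives way? C6-C2 drops to a single bond. C5-C4 drops to a single bond. N8-O7 drops to a single bond. C2-C5 rises to a double bond. No pair of atoms comes apart, so I have nothing to break outright. C6, C2, C5, C4, O7 and N8 make up a ring of six atoms in the product. C6 carries the carbonyl group, C4 a methyl group and N8 a methyl group.

The step drawn here, read from left to right, is a hetero-Diels-Alder reaction of a diene with a heterodienophile.

At the saddle point the reacting atoms form a ring of six atoms, and the transition state is endo, with the carbonyl group s-cis to the C6-C2 double bond. The calculation located that saddle point and the minima on both sides at B3LYP-D3(BJ)/def2-SVP, in gas phase. Every other level is a single point on those geometries.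

So I have three questions. How high is the barrier? What is the reaction energy? How far do those numbers differ from level to level?

Energies are given in electronic energy at B3LYP-D3(BJ)/def2-SVP in the gas phase, unless something else is named, and a barrier is counted from the separated molecules. I start at the geometry's own level. The step has a barrier in electronic energy above the separated molecules at B3LYP-D3(BJ)/def2-SVP in the gas phase that comes to 3.8 kcal/mol. For the two sides I note a reaction energy in electronic energy between the separate, relaxed molecules of the two sides at B3LYP-D3(BJ)/def2-SVP in the gas phase that comes to -30.1 kcal/mol.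

Now I keep functional and basis set and take away the dispersion term. I write down a barrier in electronic energy above the separated molecules at B3LYP/def2-SVP//B3LYP-D3(BJ)/def2-SVP in the gas phase that comes to 11.7 kcal/mol. The two sides stand at a reaction energy in electronic energy between the separate, relaxed molecules of the two sides at B3LYP/def2-SVP//B3LYP-D3(BJ)/def2-SVP in the gas phase that comes to -21.9 kcal/mol. At B3LYP-D3(BJ)/def2-SVP, in electronic energy, the D3(BJ) dispersion term lowers the barrier, counted from the separated molecules, by 7.9 kcal/mol.

Next I change functional and basis set at once. The step now has a barrier in electronic energy above the separated molecules at M06-2X/6-31G(d)//B3LYP-D3(BJ)/def2-SVP in the gas phase that comes to 9.4 kcal/mol. Its two sides give a reaction energy in electronic energy between the separate, relaxed molecules of the two sides at M06-2X/6-31G(d)//B3LYP-D3(BJ)/def2-SVP in the gas phase that comes to -36.7 kcal/mol. In electronic energy in the gas phase, the change from B3LYP-D3(BJ)/def2-SVP to M06-2X/6-31G(d)//B3LYP-D3(BJ)/def2-SVP raises the barrier, counted from the separated molecules, by 5.6 kcal/mol.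

I keep that functional and change the basis set alone. I note a barrier in electronic energy above the separated molecules at M06-2X/6-311+G(d,p)//B3LYP-D3(BJ)/def2-SVP in the gas phase that comes to 10.7 kcal/mol. The two sides come with a reaction energy in electronic energy between the separate, relaxed molecules of the two sides at M06-2X/6-311+G(d,p)//B3LYP-D3(BJ)/def2-SVP in the gas phase that comes to -33.6 kcal/mol. In electronic energy in the gas phase, the change from B3LYP-D3(BJ)/def2-SVP to M06-2X/6-311+G(d,p)//B3LYP-D3(BJ)/def2-SVP raises the barrier, counted from the separated molecules, by 6.9 kcal/mol.

One more functional remains, with a basis set of its own. The calculation yields a barrier in electronic energy above the separated molecules at ωB97X-D/def2-TZVP//B3LYP-D3(BJ)/def2-SVP in the gas phase that comes to 13.0 kcal/mol. Beside it I set a reaction energy in electronic energy between the separate, relaxed molecules of the two sides at ωB97X-D/def2-TZVP//B3LYP-D3(BJ)/def2-SVP in the gas phase that comes to -28.5 kcal/mol. In electronic energy in the gas phase, the change from B3LYP-D3(BJ)/def2-SVP to ωB97X-D/def2-TZVP//B3LYP-D3(BJ)/def2-SVP raises the barrier, counted from the separated molecules, by 9.2 kcal/mol.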